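`[CH:9]#[N+:1][NH-:4].C/[CH:5]=[CH:6]/CC#N`

What does swapping the cyanomethyl group on C6 for a propanoyl group do to this reaction?

Let us start with what stays put. Both reactions use the same small molecule, `C#[N+][NH-]`, and both bring it to a double bond, C6-C5, with a methyl group on C5. Here is the cyanomethyl reaction with its reacting atoms labelled: `[CH:9]#[N+:1][NH-:4].C/[CH:5]=[CH:6]/CC#N>>C[C@H:5]1[NH:4][N:1]=[CH:9][C@@H:6]1CC#N`. Read along the labels. C9 bonds to C6 and N4 bonds to C5, so two bonds form and a ring of five atoms closes, and C6-C5 drops to a single bond while N1-C9 drops from a triple to a double bond. The propanoyl reaction runs through the same labels and ends at `CCC(=O)[C@H]1C=NN[C@@H]1C`.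

Now the one difference. The cyanomethyl member starts from `C/[CH:5]=[CH:6]/CC#N`, the propanoyl member from `C/[CH:5]=[CH:6]/C(=O)CC`. The varied group sits directly on C6, an atom that gains a bond, and C5 stands next to it.

That leaves three open questions. How high is the barrier in each member? How long is C9-C6, the bond at the carbon carrying the group, at each transition state? And what about N4-C5, one atom further on?

A word on the energies comes before any number. What follows is electronic energy at ωB97M-V/def2-TZVP on geometries from B3LYP-D3(BJ)/def2-SVP in the gas phase, with each barrier counted from the separated molecules, wherever nothing else is named. In the calculation, going from the cyanomethyl member to the propanoyl member lowers the barrier in electronic energy above the separated molecules at ωB97M-V/def2-TZVP//B3LYP-D3(BJ)/def2-SVP in the gas phase by 3.0 kcal/mol, from 7.6 kcal/mol to 4.6 kcal/mol.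

Now look at each transition state, where the reacting atoms form a ring of five atoms. Begin at C6, where the group sits. For the bond to that carbon, C9-C6 at the transition state of the cyanomethyl member, 2.29 Å, is shorter than that bond at the transition state of the propanoyl member, 2.41 Å. Then move one atom along to C5. There, N4-C5 at the transition state of the propanoyl member, 2.24 Å, is shorter than that bond at the transition state of the cyanomethyl member, 2.35 Å.

How far has each bond come? Bond orders are Wiberg bond orders in the IAO basis, at B3LYP-D3(BJ)/def2-SVP. C9-C6 and N4-C5 are about equally far along at the transition state of the cyanomethyl member. Across the pair, the mean share of their change in bond order that the two forming bonds have made at the transition state of the cyanomethyl member, 27%, and that at the transition state of the propanoyl member, 26%, are about the same. On the position along the path, the transition state is early in both members.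

How evenly do the two bonds change? The synchronicity at the transition state of the cyanomethyl member, 0.95, is larger than that at the transition state of the propanoyl member, 0.88.

Where does the step end? Computed for the whole step, the reaction energy in electronic energy between the separate, relaxed molecules of the two sides at ωB97M-V/def2-TZVP//B3LYP-D3(BJ)/def2-SVP in the gas phase for the cyanomethyl member, -68.2 kcal/mol, is lower than that for the propanoyl member, -65.5 kcal/mol.

A second computed pair of barriers stands beside the first: the barrier in electronic energy above the separated molecules at B3LYP-D3(BJ)/def2-SVP in the gas phase for the propanoyl member, 1.5 kcal/mol, is lower than that for the cyanomethyl member, 4.0 kcal/mol.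

And how does the barrier go with the C9-C6 distance at the transition state?

In this pair the lower barrier in electronic energy above the separated molecules at ωB97M-V/def2-TZVP//B3LYP-D3(BJ)/def2-SVP in the gas phase goes with the longer C9-C6 distance at the transition state.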